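The forecaster could see the structures, the bonds that change, the level and the medium. It could see no number of the calculation. I start from the same place. The step is `C[S@@+:9]([CH2-:8])[CH2:4][CH2:5]c1ccco1>>C[S:9][CH3:8].c1coc([CH:5]=[CH2:4])c1`. I read it atom by atom. S9 bears the positive charge and three carbons: a methyl group, C8 and C4. C8 is the negatively charged methylene end. C4 is joined to C5, and C5 carries H5 and the furan ring. The drawing fixes the changes. H5-C8 forms. H5-C5 breaks. C4-S9 breaks. C5-C4 rises to a double bond. One side of the arrow holds a single molecule, and the other holds a sulfide and an alkene on the furan ring. The step drawn here, read from left to right, is an alpha',beta elimination of a free sulfonium ylide over five centres, the ylide carbon taking the beta hydrogen, giving an alkene and a sulfide.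

Now I retrace the forecast. The forecaster reasoned that C8 would act as a strong internal base close to H5. It thought the positive sulfur would temper that basicity, so the proton transfer should not come free. The forecaster argued that the furan ring should lower the barrier by delocalising the developing double bond. It assumed that the sulfonium centre would leave readily. The forecaster concluded that a strongly exothermic step with a compact cycle should have a central transition state. It pictured C4-S9 stretched and H5-C8 partly formed at that point. It concluded with one figure for the barrier and one for each of these two lengths.

I commit to the energy question now. How high is the climb? Unless the sentence names something else, read every energy as electronic energy at ωB97M-V/def2-TZVP on geometries from B3LYP-D3(BJ)/def2-SVP in the gas phase and every barrier as measured from the reactant at its lowest located minimum. For this step I take from the calculation a barrier of 13.0 kcal/mol at ωB97M-V/def2-TZVP//B3LYP-D3(BJ)/def2-SVP in the gas phase, in electronic energy, above the reactant at its lowest located minimum. The blind forecast of 22.0 kcal/mol for the barrier in electronic energy above the reactant at its lowest located minimum at ωB97M-V/def2-TZVP//B3LYP-D3(BJ)/def2-SVP in the gas phase turned out 9.0 kcal/mol too high. Then the whole step. Between its two sides stands a reaction energy of -32.3 kcal/mol at ωB97M-V/def2-TZVP//B3LYP-D3(BJ)/def2-SVP in the gas phase, in electronic energy, between the separate, relaxed molecules of the two sides.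

Is the top of that climb a true saddle point? The optimised structure has a single imaginary frequency of 618i cm-1. The path runs in one stage. What moves in that mode? Of the stretching of the three forming and breaking bonds in the imaginary mode, H5-C8 makes up 68%. Of the stretching of the three forming and breaking bonds in the imaginary mode, H5-C5 makes up 30%. Along the path H5-C5 and H5-C8 change together.

I fix the geometry next, one bond at a time. The sulfur bond comes up now. I read a C4-S9 distance of 1.94 Å at the reactant end of the path, then a C4-S9 distance of 2.22 Å at the transition state. The forecast of 2.30 Å for C4-S9 turned out 0.08 Å too long, which counts as a hit. Now the hydrogen. On its carbon side I read an H5-C5 distance of 1.11 Å at the reactant end of the path, then an H5-C5 distance of 1.25 Å at the transition state. On the ylide side the calculation has an H5-C8 distance of 1.64 Å. The forecast of 1.45 Å for H5-C8 turned out 0.19 Å too short. The path closes with an H5-C8 distance of 1.10 Å at the product end of the path.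

That leaves the electrons. Charges are IAO charges and bond orders are Wiberg bond orders in the IAO basis, at B3LYP-D3(BJ)/def2-SVP. I pair S9 with a charge of 0.71 e at the reactant end of the path with S9 with a charge of 0.52 e at the transition state. On the ylide carbon I pair C8 with a charge of -0.80 e at the reactant end of the path with C8 with a charge of -0.65 e at the transition state. How far has each bond come? The transition state has an H5-C8 bond order of 0.31, an H5-C5 bond order of 0.62 and a C4-S9 bond order of 0.51. The carbon-carbon bond stands at a C5-C4 bond order of 1.20. On average the three forming and breaking bonds stand at 31% of their change in bond order. At the transition state, H5-C8, H5-C5 and C4-S9 are about equally far along. The blind forecast that the transition state would be central does not hold: the transition state is early.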